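In `CS[CH:5]=[C:4]=O.C1C[CH:9]=[CH:7]O1>>CS[C@@H:5]1[C:4](=O)[C@H:7]2OCC[C@@H:9]12`, the bonds to be made are C5-C9 and C4-C7, and the bonds that drop to a single bond are C5-C4 and C7-C9. The step drawn here, read from left to right, is a [2+2] cycloaddition of a ketene with an alkene to a cyclobutanone. The ketene is `CS[CH:5]=[C:4]=O`. Its cumulated unit runs from C5 through C4 to the oxygen, with C5 doubly bonded to C4 and C4 doubly bonded to that oxygen. C5 carries one hydrogen and a methylthio group, attached through sulfur; C4 carries no hydrogen and has only C5 and the oxygen as neighbours. The alkene is `[CH:9]1=[CH:7]OCC1`, a dihydrofuran: a five-membered ring of one oxygen and four carbons, with its double bond between C7 and C9. C7 bears one hydrogen and is attached directly to the ring oxygen. C9 bears one hydrogen and is attached to a ring methylene group, which leads through a second methylene group back to the oxygen. The labels pair C5 with C9 and C4 with C7: the sulfur-bearing carbon of the ketene joins the alkene carbon on the methylene side, and the carbonyl carbon joins the alkene carbon that holds the ring oxygen. The product `CS[C@@H:5]1[C:4](=O)[C@H:7]2OCC[C@H:9]21` has a new four-membered ring of C5, C4, C7 and C9, which shares the C7-C9 bond with the five-membered ring. C4 is now a ketone carbon; C5 bears the methylthio group and one hydrogen, C7 the ring oxygen and one hydrogen, C9 the ring methylene group and one hydrogen. On geometries from B3LYP-D3(BJ)/def2-SVP throughout: electronic energies in the gas phase, with barriers from the separated molecules. The barrier of this step: 24.5 kcal/mol at B3LYP/def2-SVP; 17.8 kcal/mol at B3LYP-D3(BJ)/def2-SVP; the move, -6.7 kcal/mol. Eight of ten of the 87 steps of its class computed alike show a move between -7.0 kcal/mol and -5.3 kcal/mol, with a median of -6.1 kcal/mol: this step lies inside that span. In eight of ten or more of these steps the class's median, added to the barrier at B3LYP/def2-SVP, gave the barrier at B3LYP-D3(BJ)/def2-SVP to within 0.9 kcal/mol: on a next step of the class computed alike allow for that much. On this step itself 24.5 kcal/mol with the median added gives 18.4 kcal/mol, 0.6 kcal/mol from the 17.8 kcal/mol at B3LYP-D3(BJ)/def2-SVP: within that allowance; with nothing added the two barriers lie 6.7 kcal/mol apart; this step is one of the 87 steps counted.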